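`[N-:1]=[N+:9]=[O:8].CC(=O)[C:5]1=[CH:6]CCCC1`

The bonds to be made are O8-C5 and N1-C6, in the reaction `[N-:1]=[N+:9]=[O:8].CC(=O)[C:5]1=[CH:6]CCCC1>>CC(=O)[C@:5]12CCCC[C@H:6]1[N:1]=[N:9][O:8]2`. The step drawn here, read from left to right, is a 1,3-dipolar cycloaddition of nitrous oxide to an alkene. In the drawn alkene, C5 carries the acetyl group and C6 carries a hydrogen, and both atoms belong to the six-membered carbocycle. In the nitrous oxide partner, N1 is the terminal nitrogen, N9 is the central nitrogen, and O8 is bonded to N9 alone. In the drawing, C5-C6 drops to a single bond, and O8-N9 drops to a single bond as well. N1-N9 is drawn as a double bond on both sides of the arrow. In the product, C5 is bonded to O8 and still carries the acetyl group, while C6 is bonded to N1. The atoms C5, C6, N1, N9 and O8 make up a new ring of five atoms, fused to the carbocycle at C5-C6.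

The drawing leaves three things open: where the transition state lies on the path, how high it stands, and in what order the two new bonds change. Energies are needed from here on, and with them a convention: unless something else is named, an energy here is an electronic energy at B3LYP-D3(BJ)/def2-SVP in the gas phase, and a barrier is counted from the complex of the two partners. For the bonds, the charges are IAO charges and the bond orders are of Wiberg's kind, in the IAO basis.

The pairs to watch along the path are O8 with C5 and N1 with C6: 24% into the stretch of the path in which the bonds change, the electronic energy at B3LYP-D3(BJ)/def2-SVP in the gas phase stands at 24.8 kcal/mol above the complex of the two partners; O8-C5 is 2.31 Å long (bond order 0.13), N1-C6 is 2.15 Å long (0.23). Where does the transition state lie? The transition state lies at 44% of the stretch of the path in which the bonds change. Judged by how far the bond changes have come, the transition state is central. How far have O8-C5 and N1-C6 come at that point? 44% into the stretch of the path in which the bonds change, the electronic energy at B3LYP-D3(BJ)/def2-SVP in the gas phase stands at 29.4 kcal/mol above the complex of the two partners; O8-C5 is 2.14 Å long (bond order 0.29), N1-C6 is 1.92 Å long (0.49). Which of the two new bonds has come further there? At the transition state, N1-C6 is further along than O8-C5. In this structure the reacting atoms form a ring of five atoms, and the carbonyl group on C5 is s-cis: its oxygen stands on the same side of its bond to C5 as the double bond C5-C6.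

How high does this saddle point stand? The calculation finds a barrier of 29.4 kcal/mol in electronic energy above the complex of the two partners at B3LYP-D3(BJ)/def2-SVP in the gas phase. Beside it stands a barrier of 33.5 kcal/mol in electronic energy above the complex of the two partners at ωB97M-V/def2-TZVP//B3LYP-D3(BJ)/def2-SVP in the gas phase.

Do the two new bonds change together or one after the other? Along the path N1-C6 changes before O8-C5. For each bond taken by itself, N1-C6 reaches half of its change at 44% of the stretch of the path in which the bonds change, and O8-C5 reaches half of its change at 62% of that stretch. Along the path the bonds change in one stage.

The pairs O8 with C5 and N1 with C6 come up once more on the far side of the saddle point: 75% into the stretch of the path in which the bonds change, the electronic energy at B3LYP-D3(BJ)/def2-SVP in the gas phase stands at 19.8 kcal/mol above the complex of the two partners; O8-C5 is 1.85 Å long (bond order 0.60), N1-C6 is 1.60 Å long (0.85). At 75% of that stretch the path is not yet at its end: the energy there lies 19.8 kcal/mol above the minimum at the product end of the path. The calculation gives a 0.0 kcal/mol reaction energy in electronic energy between the minima at the two ends of the path at B3LYP-D3(BJ)/def2-SVP in the gas phase. With the geometries unchanged, a better level, ωB97M-V/def2-TZVP, gives this step a reaction energy of -7.4 kcal/mol.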